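I start with what is drawn. One partner is `Br[c:2]1o[cH:5][cH:8][cH:9]1`. Bromine sits on C2, right beside the ring oxygen. C5 stands on the other side of that oxygen and carries a hydrogen. The other partner is `N#Cc1cccc([CH:6]=[O:4])c1`. C6 is the aldehyde carbon, double-bonded to O4, and it is attached to a benzene ring that also carries a cyano group.

Now the fork. C6 and O4 must bond across the two furan ends, C2 and C5. That can happen two ways round. On the meta paths, C5-C6 forms and C2-O4 forms, as in `Br[c:2]1o[cH:5][cH:8][cH:9]1.N#Cc1cccc([CH:6]=[O:4])c1>>N#Cc1cccc([C@@H:6]2[C@@H:5]3O[C@@:2](Br)([CH:9]=[CH:8]3)[O:4]2)c1`. On the ortho paths, C2-C6 forms and C5-O4 forms, as in `Br[c:2]1o[cH:5][cH:8][cH:9]1.N#Cc1cccc([CH:6]=[O:4])c1>>N#Cc1cccc([C@@H:6]2[C@:2]3(Br)O[C@@H:5]([CH:8]=[CH:9]3)[O:4]2)c1`. Each way round comes as exo and as endo. That makes four paths from one pair of molecules. I commit to one common picture of the bonds: C6-O4 drops to a single bond, C8-C9 rises to a double bond, and the two furan double bonds drop to single bonds. At each transition state, the reacting atoms form a ring of six atoms.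

What would one expect from the structures alone? The forecaster reasoned that the cyano group made C6 a stronger electrophile. The forecaster thought that C6 should seek the furan carbon richest in electron density. It reasoned that bromine pushed the reactive lobe of the furan toward C5. The forecaster argued that the ortho paths forced the aryl-bearing carbon against the bromine. Both ortho paths should therefore lie above both meta paths. The forecaster judged that the aryl group had little to offer by overlap with the furan. Endo placement should cost repulsion with the furan carbons and oxygen, the forecaster thought, but it was mistaken about the oxygen, which the aryl group faces in exo placement, not endo. The forecaster expected that the barriers would rise in the order exo meta, endo meta, exo ortho, endo ortho.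

The setting, unless another is named: electronic energy, ωB97M-V/def2-TZVP//B3LYP-D3(BJ)/def2-SVP, the gas phase, with a barrier measured from the separated molecules. The order of the four paths: the blind forecast that the barriers would rise in the order the exo meta path, the endo meta path, the exo ortho path and the endo ortho path does not hold: in rising order of the barrier in electronic energy above the separated molecules at ωB97M-V/def2-TZVP//B3LYP-D3(BJ)/def2-SVP in the gas phase: the endo ortho path, 21.9 kcal/mol; the endo meta path, 23.3 kcal/mol, and the exo meta path, 23.5 kcal/mol, and the exo ortho path, 23.5 kcal/mol, about the same.

I go to the saddle points now. One convention comes along: bond orders are Wiberg bond orders in the IAO basis, at B3LYP-D3(BJ)/def2-SVP. I take the meta way round. The exo meta path comes with lengths of 1.87 Å for C5-C6 and 1.97 Å for C2-O4 at the transition state of the exo meta path. At the transition state of the exo meta path, C5-C6 is further along than C2-O4, and the two forming bonds have made 53% of their change in bond order on average at the transition state of the exo meta path. The endo meta path shows lengths of 1.86 Å for C5-C6 and 1.98 Å for C2-O4 at the transition state of the endo meta path. At the transition state of the endo meta path, C5-C6 is further along than C2-O4, and the two forming bonds have made 53% of their change in bond order on average at the transition state of the endo meta path.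

Now the ortho way round. The exo ortho path has lengths of 1.99 Å for C2-C6 and 1.87 Å for C5-O4 at the transition state of the exo ortho path. Here the two forming bonds have made 54% of their change in bond order on average. The endo ortho path has lengths of 1.94 Å for C2-C6 and 1.91 Å for C5-O4 at the transition state of the endo ortho path. Here the two forming bonds have made 53% of their change in bond order on average.

I set the two endo paths against each other. The endo ortho path is favoured over the endo meta path, of the paths computed, and the barrier in electronic energy above the separated molecules at ωB97M-V/def2-TZVP//B3LYP-D3(BJ)/def2-SVP in the gas phase of the endo meta path lies 1.4 kcal/mol above that of the endo ortho path. The whole series spans a range of 1.6 kcal/mol between the lowest and the highest value of the barrier in electronic energy above the separated molecules at ωB97M-V/def2-TZVP//B3LYP-D3(BJ)/def2-SVP in the gas phase in the series.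

What sets the saddle points apart? I ask about synchronicity. In rising order of the synchronicity at the transition state: the endo meta path, 0.79, and the exo meta path, 0.79, about the same; the endo ortho path, 0.90, and the exo ortho path, 0.94, about the same. Where do they stand on the path? The transition state is central in all four paths.

I look at the two endo products next. The endo ortho path comes to a reaction energy of 0.0 kcal/mol in electronic energy between the separate, relaxed molecules of the two sides at ωB97M-V/def2-TZVP//B3LYP-D3(BJ)/def2-SVP in the gas phase on the endo ortho path. The endo meta path comes to a reaction energy of 1.6 kcal/mol in electronic energy between the separate, relaxed molecules of the two sides at ωB97M-V/def2-TZVP//B3LYP-D3(BJ)/def2-SVP in the gas phase on the endo meta path.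

Another pair of barriers belongs here. The endo ortho path has a barrier of 21.1 kcal/mol in electronic energy above the separated molecules at B3LYP-D3(BJ)/def2-SVP in the gas phase on the endo ortho path. The endo meta path has a barrier of 23.0 kcal/mol in electronic energy above the separated molecules at B3LYP-D3(BJ)/def2-SVP in the gas phase on the endo meta path.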